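`[CH:6]#[N+:3][NH-:2].Fc1cc(F)cc([C:8]#[CH:4])c1`

Five reacting atoms, C6, N3, N2, C4 and C8, make up the ring at the saddle point of the step `[CH:6]#[N+:3][NH-:2].Fc1cc(F)cc([C:8]#[CH:4])c1>>Fc1cc(F)cc(-[c:8]2[cH:6][n:3][nH:2][cH:4]2)c1`. As drawn, from left to right, this step is a 1,3-dipolar cycloaddition of a nitrile imine to an alkyne.

The molecule `[CH:6]#[N+:3][NH-:2]` is a chain of three heavy atoms: C6 carries one hydrogen and is drawn with a triple bond to N3, N3 bears the formal positive charge, and N2 carries one hydrogen and the formal negative charge. The molecule `[CH:4]#[C:8]c1cc(F)cc(F)c1` is a terminal alkyne: C4 carries a hydrogen, and C8 carries the benzene ring, which has a fluorine atom at both positions meta to C8. Two bonds form. C6-C8 links the carbon end of the chain to the alkyne carbon that bears the ring, and N2-C4 links the nitrogen end to the alkyne carbon that bears hydrogen. The product `Fc1cc(F)cc(-[c:8]2[cH:6][n:3][nH:2][cH:4]2)c1` has a five-membered ring, and going round it one meets C8, C6, N3, N2 and C4. Each of C6-N3 and C8-C4 is a triple bond on the left and a ring bond on the right.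

The saddle point and the minima on both sides were optimised at B3LYP-D3(BJ)/def2-SVP in the gas phase, and every other level is a single point on those structures. Two questions stand open. How high is the barrier on these structures at each level? And how far does each value lie from the one at the level of the geometry?

The setting, unless another is named: electronic energy, B3LYP-D3(BJ)/def2-SVP, the gas phase, with a barrier measured from the separated molecules. The geometry's own level returns a 6.5 kcal/mol barrier at B3LYP-D3(BJ)/def2-SVP in the gas phase, in electronic energy, above the separated molecules. A second basis set on those structures gives a 5.3 kcal/mol barrier at B3LYP-D3(BJ)/6-31G(d)//B3LYP-D3(BJ)/def2-SVP in the gas phase, in electronic energy, above the separated molecules. The next functional comes with an 8.5 kcal/mol barrier at M06-2X/6-311+G(d,p)//B3LYP-D3(BJ)/def2-SVP in the gas phase, in electronic energy, above the separated molecules. Its second basis set brings a 10.5 kcal/mol barrier at M06-2X/def2-TZVP//B3LYP-D3(BJ)/def2-SVP in the gas phase, in electronic energy, above the separated molecules. A third functional yields a 7.3 kcal/mol barrier at PBE0-D3(BJ)/def2-TZVP//B3LYP-D3(BJ)/def2-SVP in the gas phase, in electronic energy, above the separated molecules. The fourth yields an 11.1 kcal/mol barrier at ωB97X-D/def2-TZVP//B3LYP-D3(BJ)/def2-SVP in the gas phase, in electronic energy, above the separated molecules.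

Now the reaction energies, level by level in the same sequence. The geometry's own level returns a reaction energy of -110.3 kcal/mol at B3LYP-D3(BJ)/def2-SVP in the gas phase, in electronic energy, between the separate, relaxed molecules of the two sides. The second entry is a reaction energy of -110.8 kcal/mol at B3LYP-D3(BJ)/6-31G(d)//B3LYP-D3(BJ)/def2-SVP in the gas phase, in electronic energy, between the separate, relaxed molecules of the two sides. The third is a reaction energy of -110.4 kcal/mol at M06-2X/6-311+G(d,p)//B3LYP-D3(BJ)/def2-SVP in the gas phase, in electronic energy, between the separate, relaxed molecules of the two sides. The fourth is a reaction energy of -108.4 kcal/mol at M06-2X/def2-TZVP//B3LYP-D3(BJ)/def2-SVP in the gas phase, in electronic energy, between the separate, relaxed molecules of the two sides. The fifth is a reaction energy of -114.7 kcal/mol at PBE0-D3(BJ)/def2-TZVP//B3LYP-D3(BJ)/def2-SVP in the gas phase, in electronic energy, between the separate, relaxed molecules of the two sides. The sixth is a reaction energy of -111.0 kcal/mol at ωB97X-D/def2-TZVP//B3LYP-D3(BJ)/def2-SVP in the gas phase, in electronic energy, between the separate, relaxed molecules of the two sides.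

The barriers can now be set against the value at the level of the geometry, in the same sequence. To begin with, in electronic energy in the gas phase, the change from B3LYP-D3(BJ)/def2-SVP to B3LYP-D3(BJ)/6-31G(d)//B3LYP-D3(BJ)/def2-SVP lowers the barrier, counted from the separated molecules, by 1.2 kcal/mol. Next, in electronic energy in the gas phase, the change from B3LYP-D3(BJ)/def2-SVP to M06-2X/6-311+G(d,p)//B3LYP-D3(BJ)/def2-SVP raises the barrier, counted from the separated molecules, by 2.0 kcal/mol. Then, in electronic energy in the gas phase, the change from B3LYP-D3(BJ)/def2-SVP to M06-2X/def2-TZVP//B3LYP-D3(BJ)/def2-SVP raises the barrier, counted from the separated molecules, by 4.0 kcal/mol. For the third functional, in electronic energy in the gas phase, the change from B3LYP-D3(BJ)/def2-SVP to PBE0-D3(BJ)/def2-TZVP//B3LYP-D3(BJ)/def2-SVP moves the barrier, counted from the separated molecules, by 0.8 kcal/mol: the two values count as about the same. For the fourth, in electronic energy in the gas phase, the change from B3LYP-D3(BJ)/def2-SVP to ωB97X-D/def2-TZVP//B3LYP-D3(BJ)/def2-SVP raises the barrier, counted from the separated molecules, by 4.6 kcal/mol.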